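`FC(F)(F)[C:5](=[O:9])[O:2][CH2:7][CH2:3]CCl`

Study notes, to reread later. Start with what is drawn. C5 is the ester carbon: it carries the trifluoromethyl group, a double bond to O9 and a single bond to O2. O2 is bonded to the methylene C7, and C7 is bonded to C3, which carries H3 and the chloromethyl group.

The reaction as drawn: `FC(F)(F)[C:5](=[O:9])[O:2][CH2:7][CH2:3]CCl>>FC(F)(F)[C:5]([OH:9])=[O:2].ClC[CH:3]=[CH2:7]`.

As drawn, from left to right, this step is an ester pyrolysis (syn elimination of an acid from a carboxylic or carbonic ester).

Reading the two sides against each other, H3-O9 forms, while H3-C3 and C7-O2 break. C3-C7 rises to a double bond, O2-C5 rises to a double bond, and C5-O9 drops to a single bond. At the transition state the reacting atoms H3, C3, C7, O2, C5 and O9 form a ring of six atoms.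

What should that cost? The forecaster reasoned that the trifluoromethyl group would stabilise the negative charge building on the oxygens and that this would lower the barrier against an ester lacking the fluorines. It thought that O9 would be a weaker base toward H3 and that this would take back part of the gain. The chloromethyl group was thought to matter little. For the overall energy, the forecaster argued that the new oxygen-hydrogen bond and carbon-carbon double bond should fail to repay the two single bonds lost. It expected an uphill step.

What follows is electronic energy at ωB97M-V/def2-TZVP on geometries from B3LYP-D3(BJ)/def2-SVP in the gas phase wherever nothing else is named, with each barrier counted from the reactant at its lowest located minimum.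

For this saddle point the calculation finds a barrier in electronic energy above the reactant at its lowest located minimum at ωB97M-V/def2-TZVP//B3LYP-D3(BJ)/def2-SVP in the gas phase that comes to 51.2 kcal/mol.

As for the climb, the blind forecast of 44.0 kcal/mol for the barrier in electronic energy above the reactant at its lowest located minimum at ωB97M-V/def2-TZVP//B3LYP-D3(BJ)/def2-SVP in the gas phase lies 7.2 kcal/mol under the calculated value.

The zero of the count can move too. The same saddle point also has a barrier in electronic energy above the minimum at the reactant end of the path at ωB97M-V/def2-TZVP//B3LYP-D3(BJ)/def2-SVP in the gas phase that comes to 50.4 kcal/mol.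

Next comes the method, with the structures left alone. Keeping the structures of the saddle point and of the minima on both sides as B3LYP-D3(BJ)/def2-SVP gave them, the barrier in electronic energy above the reactant at its lowest located minimum in the gas phase is 47.5 kcal/mol at B3LYP-D3(BJ)/def2-SVP, 49.6 kcal/mol at B3LYP/6-31G(d), 49.2 kcal/mol at B3LYP-D3(BJ)/6-31G(d), 52.2 kcal/mol at ωB97X-D/def2-SVP and 51.2 kcal/mol at ωB97M-V/def2-TZVP.

Now the shifts, one at a time. Set against B3LYP-D3(BJ)/def2-SVP, B3LYP/6-31G(d)//B3LYP-D3(BJ)/def2-SVP raises the barrier, counted from the reactant at its lowest located minimum, by 2.1 kcal/mol, both in electronic energy in the gas phase. Next, set against B3LYP-D3(BJ)/def2-SVP, B3LYP-D3(BJ)/6-31G(d)//B3LYP-D3(BJ)/def2-SVP raises the barrier, counted from the reactant at its lowest located minimum, by 1.7 kcal/mol, both in electronic energy in the gas phase. Finally, set against B3LYP-D3(BJ)/def2-SVP, ωB97X-D/def2-SVP//B3LYP-D3(BJ)/def2-SVP raises the barrier, counted from the reactant at its lowest located minimum, by 4.7 kcal/mol, both in electronic energy in the gas phase.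

Where does the step lead?

The step ends with a reaction energy in electronic energy between the minima at the two ends of the path at ωB97M-V/def2-TZVP//B3LYP-D3(BJ)/def2-SVP in the gas phase that comes to 13.2 kcal/mol.

The calculation also has a reaction energy in electronic energy between the minima at the two ends of the path at B3LYP-D3(BJ)/def2-SVP in the gas phase that comes to 14.1 kcal/mol.

The products then show a reaction energy in electronic energy between the separate, relaxed molecules of the two sides at ωB97M-V/def2-TZVP//B3LYP-D3(BJ)/def2-SVP in the gas phase that comes to 19.5 kcal/mol.

The blind forecast of 13.0 kcal/mol for the reaction energy in electronic energy between the separate, relaxed molecules of the two sides at ωB97M-V/def2-TZVP//B3LYP-D3(BJ)/def2-SVP in the gas phase lies 6.5 kcal/mol under the calculated value.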